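Exam question: in `C[CH:3]=O.O[CH:8]=[CH2:5]>>C[C:3](=O)[CH2:5][CH2:8]O`, which bonds between the named atoms have to be made and broken, and where does the barrier of this step stand among those of its class? The bonds that change in this step: a carbon-carbon bond forms, a carbon-hydrogen bond forms, a carbon-hydrogen bond breaks and a carbon-carbon double bond becomes a single bond; the members of its class, steps that start from two molecules, drawn from a public data set and recomputed here, share this pattern. For the class it counts which bonds change and which of them share an atom, nothing else in the molecules; no member has more than 10 non-hydrogen atoms. C3-C5 and H3-C8 have to be made, C3-H3 has to be broken, and C8-C5 drops to a single bond. Acetaldehyde, `C[CH:3]=O`, supplies C3 and H3: C3 is its carbonyl carbon, with a double bond to oxygen, a methyl group and H3 as its neighbours. Vinyl alcohol, `[CH2:5]=[CH:8]O`, supplies the other two reacting atoms: C8 and C5 are joined by the double bond, C8 bears the hydroxyl group and one hydrogen, and C5 is a methylene end with two hydrogens. H3 passes from C3 to C8, and C3 attaches to C5, the carbon without oxygen. At the saddle point the reacting atoms C3, H3, C8 and C5 form a ring of four atoms. The product, `C[C:3](=O)[CH2:5][CH2:8]O`, is a hydroxy ketone: C3 is now a ketone carbon bearing the methyl group, the oxygen and C5, C5 is a methylene carbon between C3 and C8, and C8 is a methylene carbon bearing the hydroxyl group. The geometries come from B3LYP-D3(BJ)/def2-SVP; the barriers, electronic energies in the gas phase, count from the separated molecules. This step's barrier is 46.1 kcal/mol at B3LYP-D3(BJ)/def2-SVP and 49.8 kcal/mol at ωB97M-V/def2-TZVP: it moves by +3.7 kcal/mol. Eight of ten of the 86 steps of its class computed alike show a move between +1.1 kcal/mol and +5.8 kcal/mol, with a median of +3.6 kcal/mol: this step lies inside that span. For a next step of this class computed alike, add the class's median to its barrier at B3LYP-D3(BJ)/def2-SVP and allow 2.5 kcal/mol either way for the barrier at ωB97M-V/def2-TZVP: the sum lay that near in eight of ten or more of the steps counted. Left as it stands, this step's 46.1 kcal/mol at B3LYP-D3(BJ)/def2-SVP lies 3.7 kcal/mol from its barrier at ωB97M-V/def2-TZVP; once the median is added the distance is 0.1 kcal/mol (the sum: 49.7 kcal/mol): within the allowance. This step belongs to the 86 steps counted.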